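`Cl[C:6]#[N+:7][N-:1]c1ccccc1.C[C:5]#[CH:3]>>C[c:5]1[n:1](-c2ccccc2)[n:7][c:6](Cl)[cH:3]1`

`Cl[C:6]#[N+:7][N-:1]c1ccccc1.Cl[C:5]#[CH:3]>>Cl[c:6]1[n:7][n:1](-c2ccccc2)[c:5](Cl)[cH:3]1`

The pair shown is made of two reactions of a single class: each time, from left to right as drawn, a 1,3-dipolar cycloaddition of a nitrile imine to an alkyne.

Both reactions start from the same nitrile imine: the chain C6, N7, N1, with a chlorine on C6 and a phenyl ring on N1. Its partner on the left-hand side is in each case a terminal alkyne, with C3 as the end that carries a hydrogen and C5 as the inner carbon. In the methyl member that alkyne is propyne; in the chloro member it is chloroacetylene. The right-hand side of each reaction is one molecule, built on a ring of five atoms in the order N1, N7, C6, C3, C5. Two new bonds close that ring: C6-C3 forms and N1-C5 forms. No bond is gone outright, as every pair of atoms bonded on the left is bonded on the right as well. C6-N7 and C3-C5, drawn as triple bonds on the left, are ring bonds on the right. The one group that changes is the substituent on C5: a methyl group in the methyl member, a chlorine atom in the chloro member. On both sides it sits directly on C5, an atom that gains a new bond, and on the right that places it on the ring next to the nitrogen carrying the phenyl ring.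

Only the kind of energy changes; level and medium stay B3LYP-D3(BJ)/def2-SVP and the gas phase; one definition serves both members: right-hand side less left-hand side, taken between the separate, relaxed molecules of the two sides; reactants and products keep the structures optimised at B3LYP-D3(BJ)/def2-SVP, where their harmonic frequencies are computed as well; lower means further towards the negative; at 1.0 kcal/mol or less apart, two reaction energies are too close to call; each free energy is that of ideal gases at 1 atm and 298.15 K; a product that is one molecule has less free motion than the two reactants had, and only the free energy counts that loss of entropy.

In electronic energy the reaction energy of the methyl member is -111.4 kcal/mol and that of the chloro member -116.0 kcal/mol; the difference comes to 4.6 kcal/mol, and the lower value belongs to the chloro member.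

Taken in free energy, the reaction energy is -92.6 kcal/mol in the methyl member's case and -98.4 kcal/mol in the chloro member's; the difference comes to 5.8 kcal/mol, and the lower value belongs to the chloro member.

On paper, the chloro member's reaction forwards and the methyl member's backwards add up to an exchange, whose energy is the chloro member's reaction energy less the methyl member's.

The shifts from electronic energy to free energy are +18.8 kcal/mol (the methyl member) and +17.6 kcal/mol (the chloro member); that takes the difference from -4.6 kcal/mol to -5.8 kcal/mol: a change of 1.2 kcal/mol.

Within the class (190 counted pairs from 199 reactions), 0.5 kcal/mol is the median size of a difference's change, 19.4 kcal/mol that of a reaction energy's shift; in eight pairs out of ten the change is 1.0 kcal/mol or less; for the 136 pairs that can be ranked in electronic energy, the ranking in free energy is the same in 130, reversed in 1 and too close to call in 5; the pairs counted for the class include this pair.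

If a pair is a new one of this class, take the difference in free energy to be its value in electronic energy: within 1.0 kcal/mol of that value eight times out of ten; the lower member stays the lower in 130 of 136 pairs that can be ranked; one reaction energy alone shifts by 19.4 kcal/mol in the median, at least double the 0.5 kcal/mol of a difference; whether the harmonic treatment is right in itself, these counts do not say.

For this pair the rule is off by 1.2 kcal/mol, a miss outside the 1.0 kcal/mol that covers eight pairs in ten; the chloro member stays the lower member, in electronic energy and in free energy.

How often such an estimate holds was counted on some computed cases of the class; for further cases it may hold less often.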